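What does this boron-bearing ketone do along its reaction path, and how high is the barrier?

Start with the drawing: `C[B:3](C)[C:4](C)(C)[C:5](C(F)(F)F)=[O:7]>>C[B:3](C)[O:7][C:5](C(F)(F)F)=[C:4](C)C`. On the left, B3 carries two methyl groups and is bonded to C4. C4 carries two further methyl groups and is bonded to C5, the carbonyl carbon. C5 bears the trifluoromethyl group and the double bond to O7. On the right, B3 is bonded to O7, and C4 and C5 are joined by a double bond. So B3-O7 forms and B3-C4 breaks, while C5-O7 drops to a single bond and C4-C5 rises to a double bond.

The step drawn here, read from left to right, is a 1,3-shift of boron from carbon to oxygen in an alpha-boryl ketone.

From the structures one would expect the Lewis acidic boron to bind the lone pairs of O7 while B3-C4 was still largely intact. The forecaster reasoned that a boron-oxygen bond was much stronger than a boron-carbon bond, so the step should run well downhill. The forecaster inferred a barrier height from that easy coordination. It judged that the transition state should lie early, with B3-O7 partly formed while B3-C4 was only stretched. The forecaster expected B3-O7 to change before B3-C4. It reasoned that both changes were coupled through one cyclic array, so the path should run in one stage.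

Now to the calculation. What follows is electronic energy at B3LYP-D3(BJ)/def2-SVP in the gas phase, with each barrier counted from the minimum at the reactant end of the path, wherever nothing else is named. By bond order is meant the Wiberg bond order in the IAO basis.

Where along the way does the transition state lie? 37% of the stretch of the path in which the bonds change lies before the transition state. Watch B3-O7 and B3-C4 there: at 37% of the stretch of the path in which the bonds change, the electronic energy at B3LYP-D3(BJ)/def2-SVP in the gas phase is 12.5 kcal/mol above the minimum at the reactant end of the path, with B3-O7 at 1.62 Å (bond order 0.66), B3-C4 at 1.87 Å (0.55).

How high is the barrier? The climb comes out as a 12.1 kcal/mol barrier above the minimum at the reactant end of the path, in electronic energy at ωB97M-V/def2-TZVP//B3LYP-D3(BJ)/def2-SVP in the gas phase. Beside it stands a 12.5 kcal/mol barrier above the minimum at the reactant end of the path, in electronic energy at B3LYP-D3(BJ)/def2-SVP in the gas phase. The blind forecast of 13.0 kcal/mol for the barrier in electronic energy above the minimum at the reactant end of the path at B3LYP-D3(BJ)/def2-SVP in the gas phase proved 0.5 kcal/mol too high, which counts as a hit.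

Do the two bonds change together or one after the other? B3-O7 reaches half of its change at 33% of the stretch of the path in which the bonds change, and B3-C4 reaches half of its change at 40% of that stretch. The blind forecast that B3-O7 would change before B3-C4 along the path has the numbers leaning its way: they put B3-O7 ahead, though not by enough on every measure for a firm call.

As for the position of the transition state, the blind forecast that the transition state would be early does not hold: the two forming and breaking bonds have made 48% of their change in bond order at the transition state, on average: by that measure (under 40% early, over 60% late) it is central; where it lies on the way, in per cent of the stretch, is another measure. The blind forecast that the path would run in one stage holds: along the path the bonds change in one stage.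

Now turn to B3-O7 and B3-C4 on the other side of the transition state: at 99% of the stretch of the path in which the bonds change, the electronic energy at B3LYP-D3(BJ)/def2-SVP in the gas phase is 13.8 kcal/mol below the minimum at the reactant end of the path, with B3-O7 at 1.41 Å (bond order 1.06), B3-C4 at 2.81 Å (0.03). At 99% of that stretch the path is not yet at its end: the energy there lies 15.1 kcal/mol above the minimum at the product end of the path. The calculation gives a reaction energy of -28.9 kcal/mol between the minima at the two ends of the path, in electronic energy at B3LYP-D3(BJ)/def2-SVP in the gas phase.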